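The bonds to account for can be read off `CC/[CH:1]=[N+:5](/C)[O-:9].O=C1OC[CH:7]=[CH:4]1>>CC[C@H:1]1[N:5](C)[O:9][C@H:4]2C(=O)OC[C@@H:7]12`. C1-C7 forms and O9-C4 forms. C1-N5 drops to a single bond, and C7-C4 drops to a single bond. No pair of atoms comes apart entirely. The new links tie the two ends of the chain C1, N5, O9 to the two alkene carbons, and a new five-membered ring closes, fused at C4 and C7 to the ring of the ester.

What does each atom carry as drawn? C1 bears the ethyl group, N5 bears the methyl group and the positive charge, and O9 bears the negative charge. In the other molecule, C4 stands next to the carbonyl carbon and C7 next to the ring's methylene carbon.

The step drawn here, read from left to right, is a 1,3-dipolar cycloaddition of a nitrone to an alkene.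

Where do the structures come from? The saddle point and the minima on both sides were optimised at B3LYP-D3(BJ)/def2-SVP in gas phase, and every other level here is a single point on those structures. At this saddle point the reacting atoms form a ring of five atoms, in the exo arrangement.

Two questions stay open. How high is the barrier at each level, and what does each level give for the reaction energy?

Take the level of the geometry to begin with. For all that comes next, unless the sentence names something else, read every energy as electronic energy at B3LYP-D3(BJ)/def2-SVP in the gas phase and every barrier as measured from the separated molecules. The calculation gives this step a 9.9 kcal/mol barrier at B3LYP-D3(BJ)/def2-SVP in the gas phase, in electronic energy, above the separated molecules. For the whole step it has a reaction energy of -23.7 kcal/mol at B3LYP-D3(BJ)/def2-SVP in the gas phase, in electronic energy, between the separate, relaxed molecules of the two sides.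

What becomes of these two numbers at B3LYP/6-31G(d), on the structures already in hand? A single point there yields an 18.9 kcal/mol barrier at B3LYP/6-31G(d)//B3LYP-D3(BJ)/def2-SVP in the gas phase, in electronic energy, above the separated molecules. The step as a whole comes out with a reaction energy of -16.5 kcal/mol at B3LYP/6-31G(d)//B3LYP-D3(BJ)/def2-SVP in the gas phase, in electronic energy, between the separate, relaxed molecules of the two sides. Set against the level of the geometry, going from B3LYP-D3(BJ)/def2-SVP to B3LYP/6-31G(d)//B3LYP-D3(BJ)/def2-SVP, in electronic energy in the gas phase, raises the barrier, counted from the separated molecules, by 9.0 kcal/mol.

A last single point remains, and the same two questions go to it. Its answer for the saddle point is a 16.5 kcal/mol barrier at ωB97M-V/def2-TZVP//B3LYP-D3(BJ)/def2-SVP in the gas phase, in electronic energy, above the separated molecules. For the two ends of the step it returns a reaction energy of -27.2 kcal/mol at ωB97M-V/def2-TZVP//B3LYP-D3(BJ)/def2-SVP in the gas phase, in electronic energy, between the separate, relaxed molecules of the two sides. Set once more against the level of the geometry, going from B3LYP-D3(BJ)/def2-SVP to ωB97M-V/def2-TZVP//B3LYP-D3(BJ)/def2-SVP, in electronic energy in the gas phase, raises the barrier, counted from the separated molecules, by 6.6 kcal/mol.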